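At the reactant end of the path stands one open-chain molecule, with every bond still as drawn on the left: `C[Si](C)(C)C[C:9]#[N+:5][N-:2][CH:8]=[CH2:7]>>C[Si](C)(C)C[C:9]1=[N:5][N:2]=[CH:8][CH2:7]1`. As drawn, from left to right, this step is a 1,5-electrocyclisation of an N-vinyl nitrile imine. In the reactant `[CH2:7]=[CH:8][N-:2][N+:5]#[C:9]C[Si](C)(C)C`, C9 is joined to N5 by a triple bond, and N5 is joined to N2 by a single bond. N5 carries the formal positive charge and N2 the formal negative charge, so the molecule as a whole is neutral. N2 is bonded on its other side to C8, and C8 is joined to C7 by a double bond. These five atoms form an unbranched chain, C9, N5, N2, C8, C7, whose two ends are C9 and C7. C7 is a terminal methylene carbon with two hydrogens, and C8 carries one hydrogen. Neither nitrogen bears a substituent beyond its neighbours in the chain. C9 bears no hydrogen; its one substituent is a trimethylsilylmethyl group, a methylene carbon attached to a silicon atom that holds three methyl groups. The silicon therefore stands one carbon away from C9, and this group is the only substituent on the reacting chain besides hydrogen.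

The product `C[Si](C)(C)C[C:9]1=[N:5][N:2]=[CH:8][CH2:7]1` is a neutral five-membered ring with two adjacent nitrogen atoms and three carbon atoms. Its ring runs from C9 through N5, N2, C8 and C7 and back to C9. One new bond closes it: C9-C7 forms, joining the two ends of the chain. The remaining changes lie along the chain. C9-N5 drops to a double bond. N2-C8 rises to a double bond. C8-C7 drops to a single bond. N2-N5 is drawn as a single bond on both sides of the arrow, and in the product it stands between the two double bonds C9-N5 and N2-C8. No connection between atoms is lost and no hydrogen moves, so the step turns one molecule into one isomer. The formal charges on N5 and N2 are gone in the product. C7 becomes a ring methylene between C9 and C8, still with its two hydrogens, and C8 keeps its one hydrogen. The trimethylsilylmethyl group stays on C9, outside the ring.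

At B3LYP-D3(BJ)/def2-SVP in the gas phase: electronic energies, counted from the minimum at the reactant end of the path; a bond's progress is the share made of its change in Wiberg bond order between the path's two ends. This step's barrier is 16.6 kcal/mol and its reaction energy -36.1 kcal/mol. The saddle point has C9-C7 at 2.39 Å (bond order 0.33). The 104 steps of its class, computed alike, have a median of 26% for how far the forming bond has come at the saddle point, and eight of ten lie between 25% and 28%; here it is 26%: this step lies at that median. Of these steps the half with a reaction energy of -39.9 kcal/mol or under has its saddle points at a median of 26%, the other half at 27%: within a point of each other: in this class the two halves do not part; this step is of the less downhill half. Beside two other classes computed alike, from the most downhill on, each with its median reaction energy and the median of how far the bonds have come at its saddle points: this step's class, 104 steps: -39.9 kcal/mol, 26%; a ring closure of an alpha-diazoimine to a 1,2,3-triazole, 70 steps: -21.4 kcal/mol, 20%; a [1,5]-sigmatropic shift of a silyl group around a cyclopentadiene ring, 218 steps: +1.8 kcal/mol, 51%. In this step's class the bonds have come within 2 points of the class's median in eight of ten or more of the steps: so much to allow for on a next step of the class. With the geometries unchanged, a better level, ωB97M-V/def2-TZVP, gives this step a reaction energy of -47.0 kcal/mol. At ωB97M-V/def2-TZVP the median reaction energy for this step's class would be about -51 kcal/mol in place of -39.9 kcal/mol.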